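How do the two ways of joining the aryl azide `[N-]=[N+]=Nc1ccc(Cl)cc1` to the nitroalkene `CC(C)=C[N+](=O)[O-]` differ at their transition states, and which path does the calculation favour?

Both paths start from the same two molecules, and the labels lay out the fork. In `Clc1ccc([N:4]=[N+:1]=[N-:9])cc1` the chain of three nitrogens runs from N4, which carries the chlorophenyl ring, through the central N1 to the terminal N9. In `C[C:6](C)=[CH:3][N+](=O)[O-]` the carbon-carbon double bond joins C3, which carries the nitro group and one hydrogen, to C6, which carries two methyl groups. Each path forms two new bonds, one from each end of the nitrogen chain to one end of the alkene, and N1 takes no new bond on either path. What differs is the pairing.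

On the path of the nitro-bearing carbon at substituted nitrogen, N4-C3 forms and N9-C6 forms: `Clc1ccc([N:4]=[N+:1]=[N-:9])cc1.C[C:6](C)=[CH:3][N+](=O)[O-]>>C[C:6]1(C)[N:9]=[N:1][N:4](c2ccc(Cl)cc2)[C@H:3]1[N+](=O)[O-]`. On the path of the nitro-bearing carbon at terminal nitrogen, N4-C6 forms and N9-C3 forms: `Clc1ccc([N:4]=[N+:1]=[N-:9])cc1.C[C:6](C)=[CH:3][N+](=O)[O-]>>C[C:6]1(C)[N:4](c2ccc(Cl)cc2)[N:1]=[N:9][C@H:3]1[N+](=O)[O-]`. Either way the atoms N4, N1, N9, C6 and C3 close a five-membered ring, and C3-C6 and N1-N4 each drop to a single bond. The nitro group stays on C3, the methyl groups stay on C6, and the chlorophenyl ring stays on N4. In the first product the ring carbon next to N4 is C3, with the nitro group on it; in the second that neighbour is C6, with its two methyl groups.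

The terms for what follows: bond orders are Wiberg bond orders in the IAO basis and charges are IAO charges, at B3LYP-D3(BJ)/def2-SVP. Three questions are open. How far have the new bonds come at each transition state? How high is each barrier? What charges do the reacting atoms carry at each saddle point?

Where do the saddle points stand on the way from the two molecules to the ring? The transition state is early in both paths.

Take the pairing of N4 with C6 and of N9 with C3. The optimised structure has 2.11 Å for N4-C6 and 2.11 Å for N9-C3 at the transition state of the nitro-bearing carbon at terminal nitrogen path. How do these two bonds stand to each other? N4-C6 and N9-C3 are about equally far along at the transition state of the nitro-bearing carbon at terminal nitrogen path.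

Now the rival pairing, where the reacting atoms form a ring of five atoms at the transition state. Here the new bonds are N4-C3 and N9-C6, and N4-C3 at the transition state of the nitro-bearing carbon at substituted nitrogen path, 2.16 Å, is longer than N9-C6, 2.00 Å.

The energies come next: what follows is electronic energy at ωB97M-V/def2-TZVP on geometries from B3LYP-D3(BJ)/def2-SVP in the gas phase, with each barrier counted from the separated molecules, wherever nothing else is named. How high is each barrier? From the nitro-bearing carbon at terminal nitrogen path to the nitro-bearing carbon at substituted nitrogen path the barrier in electronic energy above the separated molecules at ωB97M-V/def2-TZVP//B3LYP-D3(BJ)/def2-SVP in the gas phase goes up by 1.7 kcal/mol, from 18.4 kcal/mol to 20.1 kcal/mol. For the verdict, the nitro-bearing carbon at terminal nitrogen path is favoured over the nitro-bearing carbon at substituted nitrogen path, of the paths computed.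

What sets the two transition states apart in charge? Start at N4, the nitrogen with the chlorophenyl ring: the charge on N4 at the transition state of the nitro-bearing carbon at terminal nitrogen path, -0.19 e, is more negative than that at the transition state of the nitro-bearing carbon at substituted nitrogen path, -0.16 e. For the remaining ends of the new bonds the calculation has -0.13 e on N9 at the transition state of the nitro-bearing carbon at terminal nitrogen path, 0.09 e on C6 and -0.13 e on C3. The same three atoms on the rival path carry -0.15 e on N9 at the transition state of the nitro-bearing carbon at substituted nitrogen path, -0.09 e on C3 and 0.06 e on C6.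

What of the two five-membered rings drawn above? The reaction energy in electronic energy between the separate, relaxed molecules of the two sides at ωB97M-V/def2-TZVP//B3LYP-D3(BJ)/def2-SVP in the gas phase on the nitro-bearing carbon at substituted nitrogen path, -33.4 kcal/mol, is lower than that on the nitro-bearing carbon at terminal nitrogen path, -26.4 kcal/mol.

Last, the barrier in electronic energy above the separated molecules at B3LYP-D3(BJ)/def2-SVP in the gas phase on the nitro-bearing carbon at terminal nitrogen path, 13.3 kcal/mol, and that on the nitro-bearing carbon at substituted nitrogen path, 14.0 kcal/mol, are about the same.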